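`CO[c:2]1[cH:3][cH:4]o[cH:8]1.COC[CH:1]=[O:9]>>COC[C@@H:1]1[C@H:4]2O[C@H:8]([C:2](OC)=[CH:3]2)[O:9]1`

`CO[c:2]1[cH:3][cH:4]o[cH:8]1.C[CH:1]=[O:9]>>CO[C:2]1=[CH:3][C@H:4]2O[C@@H:8]1[O:9][C@H:1]2C`

Read from left to right, both reactions drawn here are of one class: each is a hetero-Diels-Alder reaction of a diene with a heterodienophile.

The two reactions differ in one group: on C1, the methoxymethyl member carries a methoxymethyl group where the methyl member carries a methyl group. C1 is the carbonyl carbon of the aldehyde and O9 its carbonyl oxygen; the aldehyde is methoxyacetaldehyde in the methoxymethyl member and acetaldehyde in the methyl member. The other molecule is the same in both: a furan with a methoxy group on C2, its ring running through C2, C3, C4, the ring oxygen and C8. C4 and C8 are the two carbons bonded to the ring oxygen, and they are the ends of the diene. In both members two bonds form, C4-C1 and C8-O9, and no bond breaks as drawn. C1-O9 drops to a single bond, as do C4-C3 and C2-C8, while C3-C2 rises to a double bond. The changed group thus sits directly on an atom that gains a bond. Each product is a bridged bicycle: a new ring of six atoms, C1, C4, C3, C2, C8 and O9, spanned between C4 and C8 by the furan's oxygen. The methoxy group stays on C2.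

No lower barrier is named where the two lie within 1.0 kcal/mol; every barrier below is an electronic energy in the gas phase; either member's barrier starts from the separated molecules; each structure is the one optimised at B3LYP-D3(BJ)/def2-SVP, whatever the level of its energy. At B3LYP-D3(BJ)/def2-SVP one finds a barrier of 19.6 kcal/mol for the methoxymethyl member and of 24.2 kcal/mol for the methyl member, a gap of 4.6 kcal/mol with the methoxymethyl member as the lower. The methoxymethyl member comes to a barrier of 21.2 kcal/mol at ωB97M-V/def2-TZVP, the methyl member to one of 26.1 kcal/mol: the two lie 4.9 kcal/mol apart, and the methoxymethyl member has the lower barrier. The change from B3LYP-D3(BJ)/def2-SVP to ωB97M-V/def2-TZVP moves the methoxymethyl member's barrier by +1.6 kcal/mol and the methyl member's by +1.9 kcal/mol: the gap (the methyl member's barrier less the methoxymethyl member's) goes from +4.6 kcal/mol to +4.9 kcal/mol and so moves by 0.3 kcal/mol. With 509 pairs of 516 reactions of this class counted, a single barrier moves by a median of 5.1 kcal/mol, the gap of a pair by a median of 0.5 kcal/mol, signs left aside; eight of ten gaps keep within 0.9 kcal/mol; where the gap is called at B3LYP-D3(BJ)/def2-SVP, in 357 pairs, the order holds at ωB97M-V/def2-TZVP in 331, turns in 1 and is too close to call in 25; the count holds this pair too. If a further pair of this class is in question, what the gap is at B3LYP-D3(BJ)/def2-SVP serves as the estimate at ωB97M-V/def2-TZVP, and 0.9 kcal/mol is what eight of ten keep within; a single barrier is another matter: its median move, 5.1 kcal/mol, is at least twice the gap's, 0.5 kcal/mol; the 0.9 kcal/mol comes from the spread of the gaps' moves and holds nothing of the error of either level. For this pair the gap's move is 0.3 kcal/mol: within the 0.9 kcal/mol of eight in ten; the pair's order holds: the methoxymethyl member has the lower barrier at B3LYP-D3(BJ)/def2-SVP and at ωB97M-V/def2-TZVP.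

How often such an estimate holds was counted on some computed cases of the class; for further cases it may hold less often.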